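In `[H]/N=[C:8](/C)[O:7]C(C)(C)C.C[CH3:2]>>[H]/N=[C:8](/C)[CH2:2]C.CC(C)(C)[OH:7]`, two bonds have to be made and two broken: C2-C8 and O7-H2 form, H2-C2 and O7-C8 break. The steps of one class all share one pattern of changing bonds between the same elements; in this step a carbon-carbon bond forms, a hydrogen-oxygen bond forms, a carbon-hydrogen bond breaks and a carbon-oxygen bond breaks; the members are steps that start from two molecules, taken from a public data set and computed anew. The class takes in which changing bonds share an atom and leaves out all else in a structure; in size the members go up to 10 non-hydrogen atoms.

What are the two molecules? One is tert-butyl acetimidate, an imidate with an ether-type oxygen on the carbon of its carbon-nitrogen double bond. The other is ethane. Every species in the step is drawn neutral, with no formal charge on any atom.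

What sits at the reacting atoms of the imidate? C8 has three neighbours: a nitrogen joined to it by a double bond and bearing one hydrogen, a methyl group, and O7. O7 has two neighbours: C8 and the central carbon of the tert-butyl group, which carries three methyl groups.

What sits at the reacting atoms of ethane? C2 has four neighbours: H2, two further hydrogens, and the other carbon of the molecule, which makes a methyl group. H2 is joined to C2 alone. Both bonds that break are single bonds as drawn.

What shape do the reacting atoms take at the saddle point? There, C2, H2, O7 and C8 form a ring of four atoms.

What is new in the products? C8 now bears an ethyl group, attached through C2, in place of the tert-butoxy group, and the molecule is an imine. O7 now bears the former H2, and the second product is tert-butanol.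

Geometries from B3LYP-D3(BJ)/def2-SVP; on them electronic energies in the gas phase, barriers from the separated molecules. +6.7 kcal/mol: by so much this step's barrier moves from B3LYP-D3(BJ)/def2-SVP, 78.4 kcal/mol, to ωB97M-V/def2-TZVP, 85.1 kcal/mol. Over 72 steps of the class, computed alike, that change has a median of +6.3 kcal/mol; its middle eight tenths run from +4.5 kcal/mol to +8.4 kcal/mol: this step lies inside that span. The barrier at ωB97M-V/def2-TZVP of a next step computed alike is estimated by its barrier at B3LYP-D3(BJ)/def2-SVP with the class's median added, give or take 2.1 kcal/mol: in the class itself that held for eight of ten or more of the steps. Taken as it is, this step's barrier at B3LYP-D3(BJ)/def2-SVP misses the one at ωB97M-V/def2-TZVP by 6.7 kcal/mol; adding the median gives 84.7 kcal/mol and leaves 0.4 kcal/mol: within the allowance. This step belongs to the 72 steps counted.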